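Of the bonds to be made and broken in `Brc1ccc([C:5](=[O:2])[N-:4][N+:1]#[C:6]c2ccccc2)cc1>>Brc1ccc(-[c:5]2[o:2][c:6](-c3ccccc3)[n:1][n:4]2)cc1`, C6-O2 is the new one, and no bond is lost outright. The reactant holds an open chain of five heavy atoms, in the sequence O2, C5, N4, N1, C6. O2 is the carbonyl oxygen on C5, and C5 also bears the ring with bromine in the para position. N4 stands between C5 and N1 and bears a negative formal charge. N1 has four bonds, counting its triple bond to C6, and a positive formal charge. C6 bears the phenyl group. O2 and C6 are the two ends of the chain, so joining them closes a ring. The product has a five-membered ring of one oxygen, two nitrogens and two carbons.

The remaining changes can be counted from the product drawn with localised double bonds. O2 has two bonds on both sides of the arrow: a double bond to C5 in the reactant, single bonds to C5 and C6 in the product. So C6-O2 forms and C5-O2 drops to a single bond. C5 keeps four bonds, so N4-C5 rises to a double bond. C6 also keeps four bonds, now shared among the phenyl group, O2 and N1, so C6-N1 drops to a double bond. N4 and N1 stay bonded to each other, and each ends with no formal charge. The two formal charges of the reactant stand on neighbouring atoms, and the product carries none. No bond to the bromine or within either outer ring changes as drawn.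

How high is the barrier to this ring closure? Energies are electronic, at B3LYP-D3(BJ)/def2-SVP; the barrier is counted from the minimum at the reactant end of the path; each number in a solvent rests on single points at the gas-phase geometries and is set against the gas phase; 0.5 kcal/mol or less counts as about the same. The calculation gives the closure a barrier of 6.6 kcal/mol in the gas phase. In the conductor-like model acetonitrile raises the barrier by 1.6 kcal/mol and toluene raises it by 0.9 kcal/mol. In SMD acetonitrile raises the barrier by 1.8 kcal/mol and toluene raises it by 1.5 kcal/mol. Between the conductor-like model and SMD the barrier differs most for toluene: by 0.6 kcal/mol, SMD's being the higher. The charges are IAO charges. The labelled atoms are, as drawn, the carbonyl oxygen O2, the carbonyl carbon C5, the nitrogens N4 and N1, and C6, the carbon bearing the phenyl group; at them C6-O2 forms, C5-O2 drops to a single bond, N4-C5 rises to a double bond and C6-N1 drops to a double bond. At the transition state the labelled atoms bear about as much charge, signs aside, as at the reactant end of the path. Of every 100 steps computed alike whose labelled atoms bear about as much charge, signs aside, at the transition state, acetonitrile in the conductor-like model lowers the barrier in 46, leaves it about the same in 36 and raises it in 18: this step is one of the 18 with the higher barrier; in SMD acetonitrile raises this step's barrier.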